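Student: What happens, bond by bond, in this step: `C/[CH:7]=[CH:8]/[CH:4]=[CH:6]\[C:5](C1OCCO1)=[C:2]=O>>C[C@@H:7]1[CH:8]=[CH:4][CH:6]=[C:5](C2OCCO2)[C:2]1=O`?

Tutor: Begin with the bonds that the drawing asks for. C2-C7 forms, and it is the one new bond; no bond breaks outright. C2-C5, C6-C4 and C8-C7 each drop to a single bond. C5-C6 and C4-C8 each rise to a double bond. As drawn, from left to right, this step is a six-electron ring closure of a dienylketene to a cyclohexa-2,4-dienone.

Now look at the neighbours of the reacting atoms. C7 carries a methyl group and a hydrogen, and it is the end of the chain that meets C2. C2 carries the ketene oxygen, which becomes the ketone oxygen of the product. C5 carries the dioxolane ring, whose own bonds stay as drawn. The product holds a six-membered carbon ring.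

Three things are open. How far apart are C2 and C7 at the saddle point, and how far has their bond come? What charge do its two ends carry? How far has the shifting of double bonds along the chain gone by then?

The optimised structure shows C2-C7 measuring 2.19 Å at the transition state, and then comes C2-C7 measuring 1.54 Å at the product end of the path. By bond order is meant the Wiberg bond order in the IAO basis, by charge the IAO charge, at B3LYP-D3(BJ)/def2-SVP. The calculation has a bond order of 0.29 for C2-C7 at the transition state, and C2-C7 has made 29% of its change in bond order. For one end of the new bond, we find C2 with a charge of 0.44 e at the reactant end of the path and then C2 with a charge of 0.38 e at the transition state. The other end has C7 with a charge of -0.12 e at the reactant end of the path and then C7 with a charge of -0.15 e at the transition state.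

Along the chain, on the way to single bonds, stand a bond order of 1.42 for C2-C5, a bond order of 1.56 for C6-C4 and a bond order of 1.55 for C8-C7. On the way to double bonds stand a bond order of 1.26 for C5-C6 and a bond order of 1.27 for C4-C8.

Where between reactant and product does this structure lie? The transition state is early, and the path runs in one stage.

How high is the climb, and where does the step end? The level is ωB97M-V/def2-TZVP//B3LYP-D3(BJ)/def2-SVP in the gas phase and the energies are given in electronic energy, unless something else is named; a barrier is counted from the reactant at its lowest located minimum. On the geometries optimised at B3LYP-D3(BJ)/def2-SVP, the saddle point's and those of the minima on both sides, the barrier in electronic energy above the reactant at its lowest located minimum in the gas phase comes to 10.1 kcal/mol at B3LYP-D3(BJ)/def2-SVP, 9.8 kcal/mol at B3LYP-D3(BJ)/6-31G(d), 9.2 kcal/mol at PBE0-D3(BJ)/def2-SVP, 13.9 kcal/mol at ωB97X-D/def2-TZVP and 12.9 kcal/mol at ωB97M-V/def2-TZVP. The step ends with a reaction energy of -25.4 kcal/mol in electronic energy between the separate, relaxed molecules of the two sides at ωB97M-V/def2-TZVP//B3LYP-D3(BJ)/def2-SVP in the gas phase.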